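The problem as it is set. Take the step `C=C(O)[C:5](C[CH:8]=[O:1])([OH:7])[CH3:3]>>C=C(O)[C:5](C[CH:8]([OH:1])[CH3:3])=[O:7]`. How high is the barrier, and which of the two breaking bonds, C3-C5 or O7-H7, is further along at the transition state? The convention for the answer is this: unless something else is named, an energy here is an electronic energy at B3LYP-D3/TZVP in the gas phase, and a barrier is counted from the reactant as the data set optimised it on its own. Bond orders and charges are ours, at B3LYP-D3(BJ)/def2-SVP on the geometries of the RGD1 data set; the energies are that set's own, at B3LYP-D3/TZVP; the set assigned the saddle point to this reaction with a trained classifier, and it reports no path followed from it at a DFT level. The data set lists this step in the opposite direction: the side told here as the reactant is the one that it lists as the product, and the barrier told here is counted from the data set's own energies of the saddle point and of that side.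

I read the structures. The reactant `C=C(O)[C:5]([CH3:3])([OH:7])C[CH:8]=[O:1]` has a carbinol carbon, C5. It carries the methyl group C3, the hydroxyl group O7-H7, an enol group and a methylene group. That methylene group leads on to the aldehyde carbon C8, which is double-bonded to O1. The product `C=C(O)[C:5](=[O:7])C[CH:8]([CH3:3])[OH:1]` has the methyl group on C8 and the hydrogen on O1.

Now I list the bonds. C3-C5 breaks. O7-H7 breaks. C8-C3 forms. O1-H7 forms. C8-O1 drops to a single bond. C5-O7 rises to a double bond. A tertiary alcohol becomes a ketone, and an aldehyde becomes a secondary alcohol. I commit to that and go on.

What kind of transition state is this? The reacting atoms form a ring of six atoms. Two groups change their partner inside one molecule: a methyl group and a hydrogen.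

What would one say from the structures alone? The forecaster reasoned that a saturated methyl group has no lone pair and no pi system to support bonding to two carbons at once. It reasoned that the methyl group would therefore sit partly bonded to both carbons, with both bonds stretched. The forecaster thought the enol group on C5 and the hydrogen transfer to O1 would help somewhat, but it expected the barrier to remain costly. For the geometry, the forecaster pictured the methyl group roughly between its two carbons, so the new carbon-carbon contact should be long. The hydrogen was expected to have shifted a good deal toward O1 without being handed over completely.

Now the energy. The calculation gives a barrier of 67.4 kcal/mol in electronic energy at B3LYP-D3/TZVP in the gas phase (above the reactant as the data set optimised it on its own). On the height: the blind forecast of 50.0 kcal/mol for the barrier in electronic energy at B3LYP-D3/TZVP in the gas phase (above the reactant as the data set optimised it on its own) was 17.4 kcal/mol too low. For the balance of the two sides the calculation gives a reaction energy in electronic energy at B3LYP-D3/TZVP in the gas phase (between the molecules of the two sides, each as the data set optimised it on its own) that comes to -2.4 kcal/mol. The way back then has a 69.8 kcal/mol reverse barrier in electronic energy at B3LYP-D3/TZVP in the gas phase (above the product as the data set optimised it on its own).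

Next the geometry of the saddle point. I want all four contacts at once. The calculation gives 2.34 Å for C3-C5 and 1.06 Å for O7-H7 and 2.14 Å for C8-C3 and 1.48 Å for O1-H7 at the transition state. On the new carbon-carbon contact: the forecast of 2.20 Å for C8-C3 was 0.06 Å too long, which counts as a hit. On the hydroxyl bond: the forecast of 1.30 Å for O7-H7 was 0.24 Å too long.

Lengths alone do not answer the second question. I need bond orders, and a word on what they mean: by bond order is meant the Wiberg bond order in the IAO basis, by charge the IAO charge, at B3LYP-D3(BJ)/def2-SVP on the data set's geometries. For the two breaking bonds, the bond order of O7-H7 at the transition state, 0.61, is larger than that of C3-C5, 0.32. On how far each has come: C3-C5 stands at 68% of its change in bond order at the transition state, and O7-H7 stands at 27% of its change in bond order. That answers what was asked: at the transition state, O7-H7 is less advanced than C3-C5.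

I check the two forming bonds as well. Here the bond order of C8-C3 at the transition state, 0.42, is larger than that of O1-H7, 0.25. For the hydrogen and its two oxygens, at the transition state, O7-H7 and O1-H7 are about equally far along. For the methyl group and its two carbons, at the transition state, C3-C5 is further along than C8-C3.

Where does the charge sit on the methyl carbon between its two partners? The calculation gives -0.54 e on C3 at the transition state, beside 0.33 e on C5 and 0.21 e on C8.

In short: a barrier of 67.4 kcal/mol in electronic energy at B3LYP-D3/TZVP in the gas phase (above the reactant as the data set optimised it on its own); C3-C5 further along than O7-H7 at the transition state.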